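You asked: how high is the barrier of this step, and what do we mean when one saddle point can be quoted as several numbers?

Start with the step as drawn: `COC/[CH:3]=[O+:5]/[BH-:7](C)C>>COC[CH2:3][O:5][B:7](C)C`. B7 carries two methyl groups and H7, is bonded to O5, and bears the formal negative charge. O5 bears the formal positive charge and is double-bonded to C3. C3 carries one hydrogen and a methoxymethyl group. The step drawn here, read from left to right, is a hydride shift from boron to carbon in the Lewis adduct of a borane and a carbonyl compound. Going from left to right, the B7-H7 bond breaks, H7-C3 forms in the same step, and C3-O5 drops to a single bond.

The forecaster reasoned that boron bound at the oxygen should make the carbonyl carbon very electrophilic. It judged that the methoxymethyl group should help that carbon accept the hydride. It expected the hydride to move only a short distance in a four-centre transition state. The forecaster reasoned that a weak boron-hydrogen bond and a carbonyl pi bond would be traded for a strong carbon-hydrogen bond and a very strong boron-oxygen bond. It expected the loss of the formal charges to favour the product as well.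

Now for the height itself: energies are given in electronic energy at ωB97M-V/def2-TZVP//B3LYP-D3(BJ)/def2-SVP in the gas phase, unless something else is named, and a barrier is counted from the reactant at its lowest located minimum. Electronic energy is where the count begins, and the calculation gives a 10.7 kcal/mol barrier in electronic energy above the reactant at its lowest located minimum at ωB97M-V/def2-TZVP//B3LYP-D3(BJ)/def2-SVP in the gas phase. The blind forecast of 13.0 kcal/mol for the barrier in electronic energy above the reactant at its lowest located minimum at ωB97M-V/def2-TZVP//B3LYP-D3(BJ)/def2-SVP in the gas phase came out 2.3 kcal/mol too high.

Next comes zero-point energy, and with it the step has a 10.0 kcal/mol barrier in electronic energy with zero-point energy above the reactant at its lowest located minimum at ωB97M-V/def2-TZVP//B3LYP-D3(BJ)/def2-SVP in the gas phase. Enthalpy brings us to a 9.6 kcal/mol barrier in enthalpy above the reactant at its lowest located minimum at ωB97M-V/def2-TZVP//B3LYP-D3(BJ)/def2-SVP in the gas phase. The harmonic treatment of free energy yields a 10.7 kcal/mol barrier in free energy (harmonic, 1 atm) above the reactant at its lowest located minimum at ωB97M-V/def2-TZVP//B3LYP-D3(BJ)/def2-SVP in the gas phase. Treating the low modes after Grimme yields a 10.5 kcal/mol barrier in free energy (low modes after Grimme, 1 atm) above the reactant at its lowest located minimum at ωB97M-V/def2-TZVP//B3LYP-D3(BJ)/def2-SVP in the gas phase.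

The standard state of a free energy names the reference at which each species is counted: a fixed pressure for a gas, a fixed concentration for a dissolved species. On the molar standard state, the two treatments show a 10.7 kcal/mol barrier in free energy (harmonic, 1 M) above the reactant at its lowest located minimum at ωB97M-V/def2-TZVP//B3LYP-D3(BJ)/def2-SVP in the gas phase and a 10.5 kcal/mol barrier in free energy (low modes after Grimme, 1 M) above the reactant at its lowest located minimum at ωB97M-V/def2-TZVP//B3LYP-D3(BJ)/def2-SVP in the gas phase.

What about the starting point of the count? The reactant end of the path is a zero of its own, and from it the step has a 9.9 kcal/mol barrier in electronic energy above the minimum at the reactant end of the path at ωB97M-V/def2-TZVP//B3LYP-D3(BJ)/def2-SVP in the gas phase.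

Now to where the step leads. The path has a reaction energy in electronic energy between the minima at the two ends of the path at B3LYP-D3(BJ)/def2-SVP in the gas phase that comes to -46.7 kcal/mol. It also has a reaction energy in electronic energy between the minima at the two ends of the path at ωB97M-V/def2-TZVP//B3LYP-D3(BJ)/def2-SVP in the gas phase that comes to -47.0 kcal/mol. The step has a reaction energy in electronic energy between the separate, relaxed molecules of the two sides at ωB97M-V/def2-TZVP//B3LYP-D3(BJ)/def2-SVP in the gas phase that comes to -49.0 kcal/mol. The blind forecast of -36.0 kcal/mol for the reaction energy in electronic energy between the separate, relaxed molecules of the two sides at ωB97M-V/def2-TZVP//B3LYP-D3(BJ)/def2-SVP in the gas phase came out 13.0 kcal/mol too high.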